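The bonds to be made and broken are read from the labelled atoms of `COCc1ccc(/[N:6]=[CH:4]/[C:8](C)=[N+:5]=[N-:3])cc1>>COCc1ccc(-[n:6]2[cH:4][c:8](C)[n:5][n:3]2)cc1`. The step drawn here, read from left to right, is a ring closure of an alpha-diazoimine to a 1,2,3-triazole. The reactant on the left is a single open-chain molecule whose reacting part is a sequence of five heavy atoms, N6, C4, C8, N5 and N3, in that order. N6 and C4 form the imine unit, joined by a drawn double bond. C8, N5 and N3 form the diazo unit, drawn with a positive formal charge on N5 and a negative formal charge on N3. The product on the right is a single neutral molecule of the same atomic composition, a triazole with no formal charges in its drawing. One new bond appears, N6-N3, which joins the two ends of the chain and closes a five-membered ring. No connection between labelled atoms breaks in the drawing. N3 starts with one neighbour, N5, and ends with two, N5 and N6. In a Kekulé drawing of the triazole, N6-C4 and C8-N5 each drop to a single bond and C4-C8 rises to a double bond. N6 carries a benzene ring, and that ring bears a methoxymethyl group para to N6. C4 carries a hydrogen atom, C8 carries a methyl group, and N5 and N3 carry no substituent. The two reaction energies told here are taken between the minima at the two ends of the path, as the product side's energy less the reactant side's; throughout this class one molecule becomes another; everything here is at B3LYP-D3(BJ)/def2-SVP in the gas phase, the geometries and harmonic frequencies too; free energies are for ideal gases at 298.15 K, each species at 1 atm. A correction of +3.4 kcal/mol leads from this step's reaction energy of -21.2 kcal/mol in electronic energy to -17.8 kcal/mol in free energy. The correction splits into +1.2 kcal/mol from zero-point energy and thermal enthalpy and +2.2 kcal/mol from the entropy term. Across all classes, over 550 computed steps in which one molecule becomes another (none larger than 23 non-hydrogen atoms), the correction has a median of +0.7 kcal/mol, and four in five lie between -1.8 kcal/mol and +3.6 kcal/mol; where no class is known, add 0.7 kcal/mol to the electronic reaction energy and keep a margin of 2.9 kcal/mol. Narrowed to this class (38 counted steps) the median correction is +3.4 kcal/mol and four in five fall between +2.9 kcal/mol and +3.9 kcal/mol; this step's own correction lies inside that range. For a further step of the class: add 3.4 kcal/mol to its electronic reaction energy to obtain the one in free energy; margin 0.5 kcal/mol (how far that range reaches from its median); what the margin covers is the correction's spread, not the error of a reaction energy. On this step the coarser rule gives -20.5 kcal/mol against -17.8 kcal/mol computed: 2.7 kcal/mol apart, inside the coarser rule's margin of 2.9 kcal/mol. With the class's median, -21.2 kcal/mol plus 3.4 kcal/mol, the estimate for this step, -17.8 kcal/mol, meets the computed value to the tenth; here the class's rule comes nearer.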